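`c1ccc([CH:1]=[N+:4]=[N-:5])cc1.C/[CH:6]=[CH:9]/C=O`

C1-C6 and N5-C9 are the two bonds to be made in `c1ccc([CH:1]=[N+:4]=[N-:5])cc1.C/[CH:6]=[CH:9]/C=O>>C[C@H:6]1[C@H:1](c2ccccc2)[N:4]=[N:5][C@@H:9]1C=O`.

As drawn, from left to right, this step is a 1,3-dipolar cycloaddition of a diazo compound to an alkene.

What are the two molecules on the left? One is phenyldiazomethane: C1 carries a phenyl group and one hydrogen and is joined to N4, which bears the formal plus charge, and N4 is joined to the terminal N5, which bears the formal minus charge. The other is crotonaldehyde: its double bond C6-C9 is drawn trans, with a methyl group and one hydrogen on C6 and the formyl group and one hydrogen on C9.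

Which atoms meet? The new bond C1-C6 joins the diazo carbon to the carbon with the methyl group. The new bond N5-C9 joins the terminal nitrogen to the carbon with the formyl group.

What is lost? No bond is drawn as breaking outright. C1-N4 drops to a single bond, and C6-C9 drops to a single bond.

What stands on the right? One neutral molecule, a pyrazoline, with no formal charges. Its ring of five atoms runs C1, N4, N5, C9, C6, and its two nitrogens are joined by a double bond. C1, C6 and C9 are stereocentres.

Both levels are run on one set of geometries, from B3LYP-D3(BJ)/def2-SVP; reaction energies are differences between the separate, relaxed molecules of the two sides; the energies are electronic, in the gas phase.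

For this step the calculation gives a reaction energy of -23.5 kcal/mol at B3LYP-D3(BJ)/def2-SVP and of -31.3 kcal/mol at ωB97M-V/def2-TZVP: the reaction energy shifts by -7.8 kcal/mol.

For this class (719 counted steps), the same change of level shifts the reaction energy by -5.9 kcal/mol in the median, by -7.4 kcal/mol to -4.4 kcal/mol in eight of ten; this step, one of those counted, lies under that span.

With a further step of this class in hand, the class's rule gives that step's reaction energy at ωB97M-V/def2-TZVP as the one at B3LYP-D3(BJ)/def2-SVP less 5.9 kcal/mol, usually to within 1.5 kcal/mol, that span's farthest reach from its median; what the margin covers is the shift's spread among the counted steps, not the error of either level.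

Applied to this step, the rule turns -23.5 kcal/mol into -29.4 kcal/mol (less 5.9 kcal/mol); the value computed at ωB97M-V/def2-TZVP is -31.3 kcal/mol; the two values lie 1.9 kcal/mol apart, outside the margin.

How often such an estimate holds was counted on some computed cases of the class; for further cases it may hold less often.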